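`[H]/[N:6]=[C:3](N)/[C:9](C)=[CH:2]\C.C[CH3:1]`

What does it take to make C2-C1 and N6-H1 and to break C1-H1 in `[H]/[N:6]=[C:3](N)/[C:9](C)=[CH:2]\C.C[CH3:1]>>C[CH:2]([C:9](C)=[C:3](N)[NH2:6])[CH2:1]C`, and what barrier does this step carry in two kinds of calculation on one set of geometries?

A carbon-carbon bond forms, a hydrogen-nitrogen bond forms, a carbon-hydrogen bond breaks, a carbon-carbon single bond becomes a double bond, a carbon-carbon double bond becomes a single bond and a carbon-nitrogen double bond becomes a single bond: this step and the other members of its class, steps that start from two molecules, taken from a public data set and computed anew, share this pattern of bonds. Of a structure only the changing bonds, and which of them have an atom in common, decide on membership; 9 non-hydrogen atoms is the largest member's size.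

One molecule is an unsaturated amidine with the chain N6, C3, C9, C2. N6 is an imine nitrogen that carries one hydrogen and is joined to C3 by a double bond. C3 also bears an amino group and is joined to C9 by a single bond. C9 carries a methyl group and is joined to C2 by a double bond, and C2 carries one hydrogen and a methyl group. The other molecule is ethane: C1 is one of its carbons, H1 is one of the three hydrogens on C1, and a methyl group is the remaining neighbour of C1. At the saddle point the reacting atoms C1, C2, C9, C3, N6 and H1 form a ring of six atoms. C1-H1 breaks, and H1 passes to N6 as N6-H1 forms. C2-C1 forms as the new carbon-carbon bond. Along the chain, C3-N6 drops to a single bond, C3-C9 rises to a double bond, and C2-C9 drops to a single bond. In the product C2 bears an ethyl group, and C3 bears two amino groups.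

The geometries come from B3LYP-D3(BJ)/def2-SVP; the barriers, electronic energies in the gas phase, count from the separated molecules. -7.6 kcal/mol: by so much this step's barrier moves from B3LYP/def2-SVP, 54.8 kcal/mol, to B3LYP-D3(BJ)/def2-SVP, 47.2 kcal/mol. That move has a median of -6.1 kcal/mol in its class (51 steps computed alike) and runs from -7.5 kcal/mol to -5.0 kcal/mol in eight of ten: this step lies under the lower end of that span. Take the barrier at B3LYP/def2-SVP of a next step computed alike and add the median of its class; the barrier at B3LYP-D3(BJ)/def2-SVP should lie within 1.4 kcal/mol of that: of the steps counted, eight of ten or more bear that out. For this step the sum of 54.8 kcal/mol and the median is 48.7 kcal/mol; the barrier at B3LYP-D3(BJ)/def2-SVP is 47.2 kcal/mol, 1.5 kcal/mol away, outside the allowance; without the median the distance is 7.6 kcal/mol. This step belongs to the 51 steps counted.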